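Start with what the drawing puts at the reacting atoms: `O=c1o[cH:1][cH:2][cH:3][cH:8]1.CO/[CH:9]=[CH:4]/C=O>>CO[C@H:9]1[C@@H:8]2C(=O)O[C@@H:1]([CH:2]=[CH:3]2)[C@@H:4]1C=O`. As drawn, from left to right, this step is a Diels-Alder reaction of a 2-pyrone with an alkene. In the pyrone `O=c1[cH:8][cH:3][cH:2][cH:1]o1`, the diene carbons run C1, C2, C3, C8. C1 is bonded to the ring oxygen and C8 to the ring's carbonyl carbon, which places the two ends of the diene on the two ends of the ring's ester group. The alkene `CO/[CH:9]=[CH:4]/C=O` has two unlike ends: C9 bears a methoxy group, C4 a formyl group, and each carries one hydrogen. The pairing as drawn is C8 with C9 and C1 with C4: C8-C9 forms and C1-C4 forms. C9-C4 drops to a single bond. Inside the pyrone, C8-C3 and C2-C1 each drop to a single bond, and C3-C2 rises to a double bond. New in the product is a six-membered carbon ring. The ester group bridges it between C1 and C8, and those two, along with C9 and C4, are now saturated carbons. Both barriers are electronic energies in the gas phase, counted from the separated molecules, on geometries from B3LYP-D3(BJ)/def2-SVP. +4.4 kcal/mol: by so much this step's barrier moves from B3LYP-D3(BJ)/def2-SVP, 23.1 kcal/mol, to B3LYP-D3(BJ)/def2-TZVP, 27.5 kcal/mol. Of its class 180 steps are computed alike: for them that move has a median of +4.8 kcal/mol, and eight of ten lie between +4.0 kcal/mol and +6.1 kcal/mol: this step lies inside that span. For a next step computed alike expect the barrier at B3LYP-D3(BJ)/def2-TZVP within 1.3 kcal/mol of its barrier at B3LYP-D3(BJ)/def2-SVP plus the class's median: it held in eight of ten or more of these steps. This step itself: 23.1 kcal/mol at B3LYP-D3(BJ)/def2-SVP against 27.5 kcal/mol at B3LYP-D3(BJ)/def2-TZVP, 4.4 kcal/mol apart; with the median added 27.9 kcal/mol, 0.4 kcal/mol apart: within the allowance. This step belongs to the 180 steps counted.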